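In `CC[B@H-:4](C)[N+:3](C)=[CH2:6]>>CC[B:4](C)[N:3](C)[CH3:6]`, the bond H4-C6 has to form and the bond B4-H4 has to break, as H4 passes from boron to carbon within one molecule, and C6-N3 drops to a single bond in the same step. The reactant is the adduct of ethylmethylborane with the methylimine of formaldehyde, held by the bond between N3 and B4. As drawn, B4 bears a formal negative charge and four groups: H4, a methyl group, an ethyl group and N3. N3 bears a formal positive charge, a methyl group and the double bond to C6. C6, the reacting carbon, is a methylene end with two hydrogens and no further group. The product is a neutral aminoborane: C6 is now a methyl group on N3, which bears two methyl groups, and B4 is left with three groups and no hydrogen. Of this reaction's class 57 reactions are computed by us and summarised on a card (the numbers of one class's reactions, counted together); each is, as drawn, a hydride shift from boron to carbon in the Lewis adduct of a borane and an imine; these reactions all start from the adduct of borane, dimethylborane, or another borane with a hydrogen on boron, and the N-methylimine of cyclobutanone, an imine of formaldehyde, an imine of acetone, or an N-methyl ketimine with two identical carbon groups on the imine carbon, and have their barrier counted from that adduct, not from the free reactants. The level is ωB97M-V/def2-TZVP//B3LYP-D3(BJ)/def2-SVP in the gas phase, the energies are electronic, and a barrier counts from the minimum at the reactant end of the path. The barriers on the card centre on a median of 25.1 kcal/mol and, for eight of ten, stay between 20.9 kcal/mol and 28.8 kcal/mol. As an estimate for a member left out, the median of the others has a mean absolute error of 2.6 kcal/mol; for 49% of the members it lies within two kcal/mol. Left out in its turn, this reaction is given 25.0 kcal/mol. This reaction's barrier from the calculation itself is 28.8 kcal/mol. The range of eight in ten of the card's barriers has this one at its upper edge, within 0.1 kcal/mol of that end. Estimate and calculation lie 3.8 kcal/mol apart, the estimate too low; on the mean the card errs by 2.6 kcal/mol, so this miss is the larger. At the saddle point, H4-C6: between 1.88 Å and 1.99 Å in eight of ten of the card's reactions, 1.93 Å by the card's estimate, 1.89 Å in the calculation; B4-H4: between 1.25 Å and 1.27 Å in eight of ten of the card's reactions, 1.26 Å by the card's estimate, 1.27 Å in the calculation.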